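Here is the step as drawn, and you begin by reading off the groups at its reacting atoms: `[N-:3]=[N+:6]=[O:1].C[Si](C)(C)O[CH:5]=[CH2:8]>>C[Si](C)(C)O[C@@H:5]1[O:1][N:6]=[N:3][CH2:8]1`. The step drawn here, read from left to right, is a 1,3-dipolar cycloaddition of nitrous oxide to an alkene. What does each molecule bring? Nitrous oxide is a chain of three atoms, with N6 in the middle, N3 at one end and O1 at the other; N6 carries the formal positive charge and N3 the formal negative charge. The alkene is a vinyl ether: C5 bears one hydrogen and the oxygen of the trimethylsilyloxy group, and C8 is the methylene end. Which atoms meet? O1 bonds to C5 and N3 bonds to C8, the two new bonds of the step. What gives way in exchange? C5-C8 drops to a single bond, and O1-N6 drops to a single bond too. What is new in the product? A ring of five atoms, free of formal charges, in which C5 bears two oxygens and C8 bears N3. Both barriers are electronic energies in the gas phase, counted from the separated molecules, on geometries from B3LYP-D3(BJ)/def2-SVP. 29.8 kcal/mol at M06-2X/def2-TZVP, 27.0 kcal/mol at ωB97M-V/def2-TZVP: this step's barrier moves by -2.8 kcal/mol between the two. Eight of ten of the 79 steps of its class computed alike show a move between -3.5 kcal/mol and -2.7 kcal/mol, with a median of -3.1 kcal/mol: this step lies inside that span. The barrier at ωB97M-V/def2-TZVP of a next step computed alike is estimated by its barrier at M06-2X/def2-TZVP with the class's median added, give or take 0.4 kcal/mol: in the class itself that held for eight of ten or more of the steps. Left as it stands, this step's 29.8 kcal/mol at M06-2X/def2-TZVP lies 2.8 kcal/mol from its barrier at ωB97M-V/def2-TZVP; once the median is added the distance is 0.3 kcal/mol (the sum: 26.7 kcal/mol): within the allowance. The 79 steps counted do not include this step.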